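`[H]/[N:8]=[C:5](C)/[CH:1]=[CH:3]/N`

Notes to self on the ring closure. The atoms where bonds change are N8, C5, C1 and C3, and at the saddle point these reacting atoms form a ring of four. The whole step is `[H]/[N:8]=[C:5](C)/[CH:1]=[CH:3]/N>>C[C:5]1=[CH:1][C@H:3](N)[NH:8]1`.

Reading the reactant `[H]/[N:8]=[C:5](C)/[CH:1]=[CH:3]/N`: N8 is an imine nitrogen carrying one hydrogen, and it is double-bonded to C5. C5 also carries a methyl group and is joined to C1. C1 is double-bonded to C3, and C3 bears the amino group. In the product `C[C:5]1=[CH:1][C@H:3](N)[NH:8]1` N8 is bonded to both C5 and C3, so a ring has closed.

Bond by bond, from the drawings. C3-N8 forms; it is the one new bond, and nothing breaks outright. C1-C3 drops to a single bond. C5-C1 rises to a double bond. C5-N8 drops to a single bond. N8 keeps its hydrogen throughout, and C3 becomes a stereocentre holding the amino group, a hydrogen, C1 and N8.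

The saddle point and the minima on both sides of it were optimised at B3LYP-D3(BJ)/def2-SVP. The other levels are single points on those structures.

Questions to carry along. How high is the climb from the open chain to the saddle point? Where does the closed product lie against the open chain? How far does each number differ once the level is changed?

Convention for what comes next: energies are given in electronic energy at B3LYP-D3(BJ)/def2-SVP in the gas phase, unless something else is named, and a barrier is counted from the minimum at the reactant end of the path.

For the geometry's own level, the closure comes with a barrier in electronic energy above the minimum at the reactant end of the path at B3LYP-D3(BJ)/def2-SVP in the gas phase that comes to 36.1 kcal/mol. For the two ends of the path, the same calculation yields a reaction energy of 23.5 kcal/mol in electronic energy between the minima at the two ends of the path at B3LYP-D3(BJ)/def2-SVP in the gas phase.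

Next level, single points. Here the step has a barrier in electronic energy above the minimum at the reactant end of the path at M06-2X/def2-TZVP//B3LYP-D3(BJ)/def2-SVP in the gas phase that comes to 36.7 kcal/mol. As for the shift, in electronic energy in the gas phase, the change from B3LYP-D3(BJ)/def2-SVP to M06-2X/def2-TZVP//B3LYP-D3(BJ)/def2-SVP moves the barrier, counted from the minimum at the reactant end of the path, by 0.6 kcal/mol, which counts as about the same. The product end comes with a reaction energy of 20.4 kcal/mol in electronic energy between the minima at the two ends of the path at M06-2X/def2-TZVP//B3LYP-D3(BJ)/def2-SVP in the gas phase.

Third level, again single points. The computed result is a barrier in electronic energy above the minimum at the reactant end of the path at ωB97M-V/def2-TZVP//B3LYP-D3(BJ)/def2-SVP in the gas phase that comes to 35.2 kcal/mol. Between the ends of the path there is a reaction energy of 19.6 kcal/mol in electronic energy between the minima at the two ends of the path at ωB97M-V/def2-TZVP//B3LYP-D3(BJ)/def2-SVP in the gas phase. As for the shift of this one, in electronic energy in the gas phase, the change from B3LYP-D3(BJ)/def2-SVP to ωB97M-V/def2-TZVP//B3LYP-D3(BJ)/def2-SVP moves the barrier, counted from the minimum at the reactant end of the path, by 0.9 kcal/mol, which counts as about the same.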